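`[CH3:3][CH:8]=[CH2:6].CC(O)[CH:9]=[CH2:1]`

A methyl group, C3 with its hydrogen H3 among those it carries, sits on C8 of the double bond C8-C6, and a carbon bearing a hydroxyl group and a methyl group sits on C9 of the double bond C9-C1: `[CH3:3][CH:8]=[CH2:6].CC(O)[CH:9]=[CH2:1]>>CC(O)[CH2:9][CH2:1][CH2:6][CH:8]=[CH2:3]`. A carbon-carbon bond forms, a carbon-hydrogen bond forms, a carbon-hydrogen bond breaks, a carbon-carbon single bond becomes a double bond and two carbon-carbon double bonds become single bonds: this step and the other members of its class, steps that start from two molecules, taken from a public data set and computed anew, share this pattern of bonds. The sorting looks at the changing bonds and at which of them share an atom, at nothing beyond in the molecules; the members hold up to 10 non-hydrogen atoms. One reactant, `[CH2:6]=[CH:8][CH3:3]`, is propene, with C8 as its methine carbon and C6 as its methylene end. The other, `[CH2:1]=[CH:9]C(C)O`, is a secondary alcohol with a vinyl group, in which C9 is the methine carbon and C1 the methylene end. The two molecules join through their methylene ends: C1-C6 forms. H3 passes from one molecule to the other: C3-H3 breaks and C9-H3 forms. C3-C8 rises to a double bond, while C8-C6 and C9-C1 each drop to a single bond. At the saddle point the reacting atoms C1, C6, C8, C3, H3 and C9 form a ring of six atoms. The product, `[CH2:3]=[CH:8][CH2:6][CH2:1][CH2:9]C(C)O`, is an open-chain secondary alcohol with a terminal double bond; C3 is now its methylene end, and C9 now bears two hydrogens. On geometries from B3LYP-D3(BJ)/def2-SVP throughout: electronic energies in the gas phase, with barriers from the separated molecules. This step's barrier reads 28.4 kcal/mol at B3LYP-D3(BJ)/def2-SVP and 36.3 kcal/mol at ωB97M-V/def2-TZVP, a move by +7.9 kcal/mol. Of its class 41 steps are computed alike: for them that move has a median of +8.4 kcal/mol, and eight of ten lie between +7.5 kcal/mol and +10.1 kcal/mol: this step lies inside that span. The barrier at ωB97M-V/def2-TZVP of a next step computed alike is estimated by its barrier at B3LYP-D3(BJ)/def2-SVP with the class's median added, give or take 1.7 kcal/mol: in the class itself that held for eight of ten or more of the steps. Left as it stands, this step's 28.4 kcal/mol at B3LYP-D3(BJ)/def2-SVP lies 7.9 kcal/mol from its barrier at ωB97M-V/def2-TZVP; adding the median gives 36.8 kcal/mol and leaves 0.5 kcal/mol: within the allowance. This step belongs to the 41 steps counted.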